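`COC(=O)c1cc[c:1]([C:3](=[O:2])[NH:6][c:7]2c3ccc(-c4ccc(O)cc4)cc3[nH][n:4]2)cc1`

Begin at the benzene ring that carries a methyl ester. Opposite that ester, at C1, it holds the carbonyl carbon C3, which bears O2 and is bonded to N6. N6 carries H6 and joins C7 of an indazole, with the ring nitrogen N4 bonded to C7. A hydroxyphenyl ring hangs off the benzo ring of the indazole, at the far end of the molecule.

`COC(=O)c1cc[c:1]([C:3](=[O:2])[NH:6][c:7]2c3ccc(-c4ccc(O)cc4)cc3[nH][n:4]2)cc1`

The moving part is C3-N6. The motion is a turn around the bond from carbon to nitrogen in an N-aryl amide. C7 and H6 trade places: C7 is on the side of O2 in the starting form, H6 in the final form. The source of the coordinates and energies is the neural network potential OrbMol v2.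

The forecaster began from the axis: C3-N6 was an amide bond with partial double-bond character, so turning it meant breaking the donation of the nitrogen lone pair into the carbonyl. The start looked like the usual arrangement, with the indazole lying almost coplanar and N4 turned toward H6, away from O2. The end put H6 beside O2 and pushed the indazole toward the benzoyl ring, and the forecaster reasoned that those aromatic groups could not both stay coplanar with the amide, which placed the end above the start, with a face-to-edge aromatic contact offsetting part of the cost. The barrier was judged lower than in a simple alkyl amide, because the nitrogen lone pair was already shared with the electron-poor heteroaryl ring and the benzoyl group conjugated with the carbonyl. The para ester was taken to push the barrier back up a little, while pyramidalization at the saddle was thought to give some relief, with the lone pair still feeding the heteroaryl ring. At the saddle the axis was pictured losing its double-bond character and stretching.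

Now for the calculation, energies first. Energies are gas-phase electronic energy, counted from the starting minimum. The profile opens with a climb of 14.9 kcal/mol to the saddle point. One initial conformer underlies the barrier. On the barrier the forecaster said 15.0 kcal/mol, which is 0.1 kcal/mol too high. Counted from the start, the final form is 2.7 kcal/mol higher. For end minus start the forecast was 4.5 kcal/mol, 1.8 kcal/mol too high. The final form then faces a barrier of 12.2 kcal/mol for the way back.

Next, the geometry, starting with the axis itself. At the top of the barrier C3-N6 reads 1.45 Å; it is 1.37 Å in the starting form and 1.38 Å in the final form. The guess of 1.44 Å for the axis at the transition state was 0.01 Å too short. What happens at the nitrogen? The angle sum at N6 reads about 340° at the top of the barrier, against 358° in the starting form and 355° in the final form. Just one of the two ways over the top was computed.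

Then the torsions, which track the turn atom by atom. The torsion O2-C3-N6-H6 reads 72° at the top of the barrier, against about -165° in the starting form and about 0° in the final form. In the starting form the torsion angle O2-C3-N6-C7 is about -5°, at the top of the barrier -57°, in the final form about -155°. At the top of the barrier C7 and H6 straddle the carbonyl plane and lean toward O2.

The neighbouring bonds belong in these notes too. N6-C7 turns as well on the way. At the top of the barrier the departure from flat about N6-C7 comes to about 40°; it is about 30° in the starting form and about 45° in the final form. On the carbonyl side, the bond to the benzene ring gets its own line. C3-C1 runs from 1.50 Å in the starting form to 1.49 Å at the top of the barrier and to 1.50 Å in the final form. One last note on where these energies come from. The potential approximates ωB97M-V in def2-TZVPD.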